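Let us start with what is drawn. In `Cl[C:3]#[N+:8][O-:4]` the carbon C3 carries a chlorine and is triply bonded to N8, which bears the formal positive charge; O4, at the other end, bears the negative one. In `COC(=O)[C:9](Cl)=[CH2:1]` the carbon C9 carries both a chlorine and the methyl ester group, while C1 is a plain methylene end. The product `COC(=O)[C@:9]1(Cl)[O:4][N:8]=[C:3](Cl)[CH2:1]1` is a five-membered ring.

Reading across the arrow, two new bonds close that ring. C3-C1 forms, joining the chlorinated carbon to the methylene end. O4-C9 forms, putting the oxygen on the carbon that holds chlorine and ester. Inside the partners, C3-N8 drops to a double bond and C1-C9 drops to a single bond. At the saddle point the reacting atoms make a ring of five atoms, and the ester carbonyl group is s-cis to the reacting C1-C9 double bond.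

Now, how high is the barrier? And before we write any number on the board, from where do we count it, and with which method? We fix our convention: what follows is electronic energy at ωB97M-V/def2-TZVP on geometries from B3LYP-D3(BJ)/def2-SVP in the gas phase wherever nothing else is named, with each barrier counted from the separated molecules.

With that settled, the calculation gives a 7.2 kcal/mol barrier in electronic energy above the separated molecules at ωB97M-V/def2-TZVP//B3LYP-D3(BJ)/def2-SVP in the gas phase.

Two molecules meet here, and that leaves us a second place from which to count. What do we read when the two partners are already together? We then have an 11.9 kcal/mol barrier in electronic energy above the complex of the two partners at ωB97M-V/def2-TZVP//B3LYP-D3(BJ)/def2-SVP in the gas phase.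

How far apart do the two zeros lie at the method that supplied the geometries? There, counted from the complex of the two partners the barrier in electronic energy at B3LYP-D3(BJ)/def2-SVP in the gas phase is 7.0 kcal/mol higher than counted from the separated molecules. One caution: in a basis of this size each partner borrows the other's basis functions once the two are close, which lowers the complex and the transition state by a few kcal/mol against the separated molecules (basis-set superposition).

Next we keep the geometries, go back to the zero of our convention and change the method alone. What does each one give? Side by side, on the geometries optimised at B3LYP-D3(BJ)/def2-SVP, the saddle point's and those of the minima on both sides, the barrier in electronic energy above the separated molecules in the gas phase comes to 1.8 kcal/mol at B3LYP-D3(BJ)/def2-SVP, 6.8 kcal/mol at B3LYP/6-31G(d), 0.3 kcal/mol at B3LYP-D3(BJ)/6-31G(d), 10.0 kcal/mol at M06-2X/def2-TZVP and 7.2 kcal/mol at ωB97M-V/def2-TZVP.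

We can also write these as shifts against the method of the geometries. For one, in electronic energy in the gas phase, the change from B3LYP-D3(BJ)/def2-SVP to B3LYP/6-31G(d)//B3LYP-D3(BJ)/def2-SVP raises the barrier, counted from the separated molecules, by 5.0 kcal/mol. For the next, in electronic energy in the gas phase, the change from B3LYP-D3(BJ)/def2-SVP to B3LYP-D3(BJ)/6-31G(d)//B3LYP-D3(BJ)/def2-SVP lowers the barrier, counted from the separated molecules, by 1.5 kcal/mol. And for another functional, in electronic energy in the gas phase, the change from B3LYP-D3(BJ)/def2-SVP to M06-2X/def2-TZVP//B3LYP-D3(BJ)/def2-SVP raises the barrier, counted from the separated molecules, by 8.1 kcal/mol.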